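`Br[C:2]([CH:7]=[CH2:6])=[CH2:8].C/[N:4]=[CH:5]/c1cc(F)cc(F)c1`

Look at the ring of six reacting atoms, C5, C6, C7, C2, C8 and N4, and find it in the step as drawn: `Br[C:2]([CH:7]=[CH2:6])=[CH2:8].C/[N:4]=[CH:5]/c1cc(F)cc(F)c1>>C[N:4]1[CH2:8][C:2](Br)=[CH:7][CH2:6][C@H:5]1c1cc(F)cc(F)c1`. What has to change in that ring? Two bonds form: C6-C5 forms and C8-N4 forms. C2-C8 drops to a single bond, C6-C7 drops to a single bond, C5-N4 drops to a single bond, and C7-C2 rises to a double bond. In the product you can read the bromine on C2, the methyl group on N4 and the aryl ring with its two fluorines on C5. The transition state is endo. The step drawn here, read from left to right, is a hetero-Diels-Alder reaction of a diene with a heterodienophile.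

So how high is the barrier of this step? And when somebody hands you one number for it, what exactly has been counted? Which kind of energy, which level, which medium? Let us settle the reference point. The setting, unless another is named: electronic energy, ωB97M-V/def2-TZVP//B3LYP-D3(BJ)/def2-SVP, the gas phase, with a barrier measured from the separated molecules. Counted that way, the step faces a barrier of 25.2 kcal/mol above the separated molecules, in electronic energy at ωB97M-V/def2-TZVP//B3LYP-D3(BJ)/def2-SVP in the gas phase.

What happens once you leave the bare electronic energy? Take in the zero-point energy and you have a barrier of 26.8 kcal/mol above the separated molecules, in electronic energy with zero-point energy at ωB97M-V/def2-TZVP//B3LYP-D3(BJ)/def2-SVP in the gas phase. The next kind is enthalpy, with a barrier of 26.2 kcal/mol above the separated molecules, in enthalpy at ωB97M-V/def2-TZVP//B3LYP-D3(BJ)/def2-SVP in the gas phase. And free energy? Here the calculation arrives at a barrier of 40.5 kcal/mol above the separated molecules, in free energy (harmonic, 1 atm) at ωB97M-V/def2-TZVP//B3LYP-D3(BJ)/def2-SVP in the gas phase.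

What about the soft vibrations? In the treatment of low modes after Grimme, each vibration's entropy lies between that of a harmonic oscillator and that of a free rotor, the softer the vibration the closer to the rotor, while zero-point energy and enthalpy stay harmonic. With that treatment you read a barrier of 41.5 kcal/mol above the separated molecules, in free energy (low modes after Grimme, 1 atm) at ωB97M-V/def2-TZVP//B3LYP-D3(BJ)/def2-SVP in the gas phase. Now turn to the standard state. The harmonic treatment then shows a barrier of 38.6 kcal/mol above the separated molecules, in free energy (harmonic, 1 M) at ωB97M-V/def2-TZVP//B3LYP-D3(BJ)/def2-SVP in the gas phase. The low-mode treatment shows a barrier of 39.6 kcal/mol above the separated molecules, in free energy (low modes after Grimme, 1 M) at ωB97M-V/def2-TZVP//B3LYP-D3(BJ)/def2-SVP in the gas phase.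

Next, keep the geometries and change the level. What does each level give? Set side by side, the barrier in electronic energy above the separated molecules in the gas phase, always with the saddle point and the minima on both sides as optimised at B3LYP-D3(BJ)/def2-SVP, comes to 18.5 kcal/mol at B3LYP-D3(BJ)/def2-SVP, 18.8 kcal/mol at B3LYP-D3(BJ)/6-31G(d), 21.6 kcal/mol at M06-2X/6-31G(d), 25.8 kcal/mol at ωB97X-D/def2-TZVP and 25.2 kcal/mol at ωB97M-V/def2-TZVP. Now measure each against the geometry's own level. To begin with, in electronic energy in the gas phase, the change from B3LYP-D3(BJ)/def2-SVP to B3LYP-D3(BJ)/6-31G(d)//B3LYP-D3(BJ)/def2-SVP moves the barrier, counted from the separated molecules, by 0.3 kcal/mol: the two values count as about the same. Next, in electronic energy in the gas phase, the change from B3LYP-D3(BJ)/def2-SVP to M06-2X/6-31G(d)//B3LYP-D3(BJ)/def2-SVP raises the barrier, counted from the separated molecules, by 3.1 kcal/mol. Then, in electronic energy in the gas phase, the change from B3LYP-D3(BJ)/def2-SVP to ωB97X-D/def2-TZVP//B3LYP-D3(BJ)/def2-SVP raises the barrier, counted from the separated molecules, by 7.3 kcal/mol.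

And the continuum media? Take them one at a time. With the first, the barrier, counted from the separated molecules, moves by 0.1 kcal/mol on the way from the gas phase into a conductor-like polarizable continuum model of acetonitrile, at B3LYP-D3(BJ)/def2-SVP, in electronic energy: the two values count as about the same. With the second, the barrier, counted from the separated molecules, moves by 0.7 kcal/mol on the way from the gas phase into the SMD (solvation model based on density) continuum model of acetonitrile, at B3LYP-D3(BJ)/def2-SVP, in electronic energy: the two values count as about the same. With the third, the barrier, counted from the separated molecules, moves by 0.1 kcal/mol on the way from the gas phase into a conductor-like polarizable continuum model of toluene, at B3LYP-D3(BJ)/def2-SVP, in electronic energy: the two values count as about the same. With the fourth, the barrier, counted from the separated molecules, moves by 0.0 kcal/mol on the way from the gas phase into the SMD (solvation model based on density) continuum model of toluene, at B3LYP-D3(BJ)/def2-SVP, in electronic energy: the two values count as about the same.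

Where does the step lead? The calculation finds a reaction energy of -26.8 kcal/mol between the minima at the two ends of the path, in electronic energy at B3LYP-D3(BJ)/def2-SVP in the gas phase. The path ends on a reaction energy of -29.2 kcal/mol between the minima at the two ends of the path, in electronic energy at ωB97M-V/def2-TZVP//B3LYP-D3(BJ)/def2-SVP in the gas phase.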